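The four-membered ring of `C[C:7]1=[C:8](C)[C@H:4](C2OCCO2)[C:9]1=O` carries a methyl group on each alkene carbon, C7 and C8, and a carbonyl group at C9. Between C8 and C9 stands C4, which bears one hydrogen and a five-membered ring with two oxygen atoms, attached through the carbon between those oxygens. The reaction as drawn is `C[C:7]1=[C:8](C)[C@H:4](C2OCCO2)[C:9]1=O>>C[C:7](/[C:8](C)=[CH:4]/C1OCCO1)=[C:9]=O`.

As drawn, from left to right, this step is an electrocyclic ring opening of a cyclobutenone to a vinylketene.

Read from the drawing, C9-C4 breaks, C7-C8 drops to a single bond, C8-C4 rises to a double bond and C9-C7 rises to a double bond. The forecaster reasoned that opening the ring should free the carbonyl carbon from an uncomfortable angle. The forecaster argued that a carbon-carbon sigma bond would be traded for the weak pi bond of a ketene, and that the ring isomer would be the more stable side. The forecaster concluded that the opening would be somewhat uphill. The forecaster expected the outward-turning acetal group and growing ketene conjugation to stabilise the partly broken sigma bond at the saddle point, and it expected the relief of the ring to begin early.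

One saddle point can be quoted as several different numbers, all correct, so the terms come first. The level is ωB97M-V/def2-TZVP//B3LYP-D3(BJ)/def2-SVP in the gas phase and the energies are given in electronic energy, unless something else is named; a barrier is counted from the reactant at its lowest located minimum. On those terms the calculation gives the step a barrier in electronic energy above the reactant at its lowest located minimum at ωB97M-V/def2-TZVP//B3LYP-D3(BJ)/def2-SVP in the gas phase that comes to 30.3 kcal/mol. The blind forecast of 31.0 kcal/mol for the barrier in electronic energy above the reactant at its lowest located minimum at ωB97M-V/def2-TZVP//B3LYP-D3(BJ)/def2-SVP in the gas phase came out 0.7 kcal/mol too high, which counts as a hit.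

The saddle point and the minima now stay as they are while the method is exchanged. With the saddle point and the minima on both sides kept as optimised at B3LYP-D3(BJ)/def2-SVP, the barrier in electronic energy above the reactant at its lowest located minimum in the gas phase comes to 27.8 kcal/mol at B3LYP-D3(BJ)/def2-SVP, 29.1 kcal/mol at M06-2X/6-311+G(d,p), 30.7 kcal/mol at PBE0-D3(BJ)/def2-SVP, 30.9 kcal/mol at ωB97X-D/def2-TZVP and 30.3 kcal/mol at ωB97M-V/def2-TZVP. Each of the other methods can also be read as a shift from the first value of that series. Going from B3LYP-D3(BJ)/def2-SVP to M06-2X/6-311+G(d,p)//B3LYP-D3(BJ)/def2-SVP, in electronic energy in the gas phase, raises the barrier, counted from the reactant at its lowest located minimum, by 1.3 kcal/mol. In the same way, going from B3LYP-D3(BJ)/def2-SVP to PBE0-D3(BJ)/def2-SVP//B3LYP-D3(BJ)/def2-SVP, in electronic energy in the gas phase, raises the barrier, counted from the reactant at its lowest located minimum, by 2.9 kcal/mol. Likewise, going from B3LYP-D3(BJ)/def2-SVP to ωB97X-D/def2-TZVP//B3LYP-D3(BJ)/def2-SVP, in electronic energy in the gas phase, raises the barrier, counted from the reactant at its lowest located minimum, by 3.2 kcal/mol.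

A surrounding medium comes last. Going from the gas phase to a conductor-like polarizable continuum model of toluene at B3LYP-D3(BJ)/def2-SVP, in electronic energy, moves the barrier, counted from the reactant at its lowest located minimum, by 0.9 kcal/mol, which counts as about the same. Alongside it, going from the gas phase to the SMD (solvation model based on density) continuum model of toluene at B3LYP-D3(BJ)/def2-SVP, in electronic energy, raises the barrier, counted from the reactant at its lowest located minimum, by 1.4 kcal/mol. Two further shifts complete the series. Going from the gas phase to a conductor-like polarizable continuum model of acetonitrile at B3LYP-D3(BJ)/def2-SVP, in electronic energy, raises the barrier, counted from the reactant at its lowest located minimum, by 1.7 kcal/mol, and going from the gas phase to the SMD (solvation model based on density) continuum model of acetonitrile at B3LYP-D3(BJ)/def2-SVP, in electronic energy, raises the barrier, counted from the reactant at its lowest located minimum, by 2.1 kcal/mol.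

The remaining question is where the step leads. The opened product stands at an 8.1 kcal/mol reaction energy in electronic energy between the separate, relaxed molecules of the two sides at ωB97M-V/def2-TZVP//B3LYP-D3(BJ)/def2-SVP in the gas phase. The blind forecast of 6.0 kcal/mol for the reaction energy in electronic energy between the separate, relaxed molecules of the two sides at ωB97M-V/def2-TZVP//B3LYP-D3(BJ)/def2-SVP in the gas phase came out 2.1 kcal/mol too low. Beside that value stands an 11.0 kcal/mol reaction energy in electronic energy between the minima at the two ends of the path at ωB97M-V/def2-TZVP//B3LYP-D3(BJ)/def2-SVP in the gas phase. The companion value is a 10.0 kcal/mol reaction energy in electronic energy between the minima at the two ends of the path at B3LYP-D3(BJ)/def2-SVP in the gas phase.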